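`Clc1ccc([C:9]#[N+:8][S-:4])cc1.C[Se][CH:3]=[CH2:7]>>C[Se][C@@H:3]1[C:9](c2ccc(Cl)cc2)=[N:8][S:4][CH2:7]1`

`COC(=O)C[C:9]#[N+:8][S-:4].C[Se][CH:3]=[CH2:7]>>COC(=O)C[C:9]1=[N:8][S:4][CH2:7][C@H:3]1[Se]C`

Taken from left to right as drawn, the one reaction is a 1,3-dipolar cycloaddition of a nitrile sulfide to an alkene and so is the other.

The single change between the two structures is the group on C9: a 4-chlorophenyl group in the 4-chlorophenyl member, a (methoxycarbonyl)methyl group in the (methoxycarbonyl)methyl member. The left-hand side of each reaction holds two separate molecules. One is the nitrile sulfide, a chain of C9, N8 and S4 with a triple bond between C9 and N8, a formal positive charge on N8 and a formal negative charge on S4. The other is the alkene, with a methylseleno group on C3 and a methylene end at C7. The right-hand side holds one uncharged molecule, a five-membered ring of C9, N8, S4, C7 and C3. Two bonds form, C9-C3 and S4-C7. C9-N8 drops to a double bond, and C3-C7 drops to a single bond. On both sides of each reaction the varied group stands directly on C9, an atom whose bonds change. In the 4-chlorophenyl member a ring carbon makes that attachment, with the chlorine at the opposite ring position. In the (methoxycarbonyl)methyl member a methylene carbon makes it, and that carbon bears the ester group.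

A difference of 1.0 kcal/mol or less is too close to call; above that, the lower reaction energy is the more negative or less positive one; neither the kind of energy nor the medium changes: each number is an electronic reaction energy in the gas phase; for both members the reaction energy is taken between the separate, relaxed molecules of the two sides, right-hand side less left-hand side; at neither level is a structure relaxed again: reactants and products stand as optimised at B3LYP-D3(BJ)/def2-SVP.

The 4-chlorophenyl member has a reaction energy of -47.6 kcal/mol at M06-2X/def2-TZVP, the (methoxycarbonyl)methyl member one of -51.0 kcal/mol; the two differ by 3.4 kcal/mol, with the (methoxycarbonyl)methyl member the lower.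

Taken at ωB97M-V/def2-TZVP, the reaction energy is -53.7 kcal/mol in the 4-chlorophenyl member's case and -56.8 kcal/mol in the (methoxycarbonyl)methyl member's; the difference comes to 3.1 kcal/mol, and the lower value belongs to the (methoxycarbonyl)methyl member.

Run the (methoxycarbonyl)methyl member's reaction forwards and the 4-chlorophenyl member's backwards, on paper: the energy of that exchange is the (methoxycarbonyl)methyl member's reaction energy less the 4-chlorophenyl member's.

The 4-chlorophenyl member's reaction energy shifts by -6.1 kcal/mol between M06-2X/def2-TZVP and ωB97M-V/def2-TZVP; the (methoxycarbonyl)methyl member's shifts by -5.8 kcal/mol; the difference was -3.4 kcal/mol and becomes -3.1 kcal/mol: a change of 0.3 kcal/mol.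

From 621 reactions of this class 1,131 pairs were formed and counted: a reaction energy shifts by 6.0 kcal/mol in the median, a difference by 0.4 kcal/mol (sizes only); eight in ten differences change by 0.8 kcal/mol at most; 890 pairs can be ranked at M06-2X/def2-TZVP, and at ωB97M-V/def2-TZVP the ranking is unchanged in 823, reversed in none and lost, as too close, in 67; this pair is part of that count.

If the pair is a new one of this class, the difference at ωB97M-V/def2-TZVP can be put equal to the one at M06-2X/def2-TZVP, a rule that is off by 0.8 kcal/mol or less eight times out of ten; in 823 of the 890 ranked pairs the lower member stays the same; single reaction energies are shifted at least twice as much, 6.0 kcal/mol against 0.4 kcal/mol in the median; what is measured is the change of level, not the error of either level.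

Held against that rule, this pair's difference changes by 0.3 kcal/mol, within the rule's 0.8 kcal/mol; the ranking is the same both times: the (methoxycarbonyl)methyl member lies lower at M06-2X/def2-TZVP and at ωB97M-V/def2-TZVP.

How often such an estimate holds was counted on some computed cases of the class; for further cases it may hold less often.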